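Let's read the two structures side by side, and you start with what sits on the atoms that react. In the left-hand partner, `N#CC[C:7](CC#N)=[N+:2]([O-])[O-]`, C7 carries two cyanomethyl groups, each a methylene with a cyano group at its end, and C7 is joined by a double bond to N2. N2 bears a formal positive charge and holds two oxygens, each drawn with a formal negative charge. In the right-hand partner, `CC(C)(F)[CH:9]=[O:8]`, C9 is the carbonyl carbon: it holds a hydrogen, a double bond to O8, and a neighbouring carbon that bears a fluorine and two methyl groups. Neither C7 nor C9 has any bond to the other partner on this side of the arrow.

Write the whole step out and you have `N#CC[C:7](CC#N)=[N+:2]([O-])[O-].CC(C)(F)[CH:9]=[O:8]>>CC(C)(F)[C@H:9]([C:7](CC#N)(CC#N)[N+:2](=O)[O-])[O-:8]`. The step drawn here, read from left to right, is an addition of a nitronate to an aldehyde, the carbon-carbon step of the Henry reaction.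

Now compare the two sides of the arrow, atom by atom. C7 and C9 are joined on the right, so C7-C9 is the new bond that forms. C7-N2 drops to a single bond; N2 keeps its formal positive charge and now holds one oxygen by a double bond and one oxygen with a formal negative charge. C9-O8 drops to a single bond, and O8 carries a formal negative charge. In the drawn product, C7 has four single bonds: to the two cyanomethyl groups, to N2 and to C9.

Now to the calculation, and you need its conventions. Energies are given in electronic energy at B3LYP-D3(BJ)/ma-def2-SVP (with p functions on hydrogen) in a conductor-like polarizable continuum model of dimethyl sulfoxide and a barrier is counted from the complex of the two partners, unless something else is named; the geometries were optimised in that medium too. Bond orders are Wiberg bond orders in the IAO basis. The path has a single stage.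

Keep your eye on C7 and C9. How far apart do they stand on the path, and what bond order do they share? Once 48% of the stretch of the path in which the bonds change lies behind, the electronic energy at B3LYP-D3(BJ)/ma-def2-SVP (with p functions on hydrogen) in a conductor-like polarizable continuum model of dimethyl sulfoxide has come to 4.6 kcal/mol above the complex of the two partners; C7-C9 measures 2.36 Å (bond order 0.20).

Where does C7-C9 reach the midpoint of its change? C7-C9 reaches half of its change at 72% of the stretch of the path in which the bonds change.

Where does the transition state lie? The transition state comes at 81% of that stretch.

And how far has the bond change come there? Judged by how far the bond change has come at the transition state, 66% (under 40% early, over 60% late), the transition state is late; the per cent of the stretch says where it lies on the way, which is another measure.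

How high is that transition state? The climb comes out as a barrier of 7.3 kcal/mol at B3LYP-D3(BJ)/ma-def2-SVP (with p functions on hydrogen) in a conductor-like polarizable continuum model of dimethyl sulfoxide, in electronic energy, above the complex of the two partners. Beside that value stands a barrier of 7.3 kcal/mol at ωB97M-V/def2-TZVP//B3LYP-D3(BJ)/ma-def2-SVP (with p functions on hydrogen) in a conductor-like polarizable continuum model of dimethyl sulfoxide, in electronic energy, above the complex of the two partners.

Return to C7-C9 for one more look. Once 97% of the stretch of the path in which the bonds change lies behind, the electronic energy at B3LYP-D3(BJ)/ma-def2-SVP (with p functions on hydrogen) in a conductor-like polarizable continuum model of dimethyl sulfoxide has come to 6.4 kcal/mol above the complex of the two partners; C7-C9 measures 1.76 Å (bond order 0.71). For the step as drawn, the calculation gives a reaction energy of 6.1 kcal/mol at B3LYP-D3(BJ)/ma-def2-SVP (with p functions on hydrogen) in a conductor-like polarizable continuum model of dimethyl sulfoxide, in electronic energy, between the minima at the two ends of the path.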